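Of the bonds to be made and broken in `[CH2:5]=[NH+:6][CH2-:8].CC(C)OC[C:4]#[CH:9]>>CC(C)OC[C:4]1=[CH:9][CH2:5][NH:6][CH2:8]1`, C5-C9 forms and C8-C4 forms, and no bond is drawn as breaking outright. As drawn, from left to right, this step is a 1,3-dipolar cycloaddition of an azomethine ylide to an alkyne.

What are the two molecules on the left? `[CH2:5]=[NH+:6][CH2-:8]` is the ylide, a chain of three heavy atoms, C5, N6 and C8. N6 carries the formal plus charge and C8 the formal minus charge, and C5 is joined to N6 by a double bond. `[CH:9]#[C:4]COC(C)C` is a terminal alkyne, with its triple bond between C9 and C4, and it is also an ether.

What sits at the reacting atoms? C9 carries one hydrogen. C4 carries a methylene group bonded to the ether oxygen, and the isopropyl group stands on the far side of that oxygen. C5 and C8 are both methylene ends.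

What becomes of the multiple bonds? C5-N6 drops to a single bond. C9-C4 drops to a double bond.

What stands on the right? `CC(C)OC[C:4]1=[CH:9][CH2:5][NH:6][CH2:8]1` is one neutral molecule, built on a five-membered ring of C4, C9, C5, N6 and C8, and the formal charges of the ylide are gone.

Energies, geometries and harmonic frequencies alike come from B3LYP-D3(BJ)/def2-SVP, gas phase; the two reaction energies told here are taken between the separate, relaxed molecules of the two sides, as the product side's energy less the reactant side's; throughout this class two molecules become one; each species counts as an ideal gas at 1 atm, 298.15 K.

The correction of this step is +18.0 kcal/mol: its reaction energy is -84.8 kcal/mol in electronic energy and -66.8 kcal/mol in free energy.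

The entropy term alone comes to +13.6 kcal/mol: the product is one molecule where two moved and turned freely, and that motion is now vibration; beside the entropy term stands +4.4 kcal/mol of zero-point energy and thermal enthalpy.

Across all classes, over 22,021 computed steps in which two molecules become one (none larger than 28 non-hydrogen atoms), the middle one of the corrections is +18.1 kcal/mol; four in five stay between +16.1 kcal/mol and +19.7 kcal/mol; so a step of no known class is estimated by its electronic reaction energy plus 18.1 kcal/mol, with 2.0 kcal/mol as the margin. That margin comes from the classes counted, most of them cycloadditions, and does not hold for every class: many steps that join two molecules add only about 15 kcal/mol.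

Set apart as this class, 482 counted steps show a median correction of +17.9 kcal/mol, with +16.3 kcal/mol to +19.5 kcal/mol for four in five; this step lies inside that range.

With the class known, add 17.9 kcal/mol to a further step's electronic reaction energy to get the one in free energy, with a margin of 1.6 kcal/mol (how far that range reaches from its median); what the margin covers is the correction's spread, not the error of a reaction energy.

Worked on this step, the rule by the count of molecules gives -66.7 kcal/mol; computed: -66.8 kcal/mol; 0.1 kcal/mol apart, inside the count's margin of 2.0 kcal/mol.

By the class's median, -84.8 kcal/mol plus 17.9 kcal/mol, the estimate for this step is -66.9 kcal/mol: a gap of 0.1 kcal/mol to the computed -66.8 kcal/mol, inside the class's margin of 1.6 kcal/mol; here the two rules come equally near.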